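`[H]/N=[CH:5]\[N:1](C)[C:3](N)=[C:2](C)C`

I begin with the bonds. C2-C5 forms. N1-C5 breaks. Those are the two changes that the drawings demand, and I write the whole reaction out to keep them in view: `[H]/N=[CH:5]\[N:1](C)[C:3](N)=[C:2](C)C>>[H]/N=[CH:5]\[C:2](C)(C)/[C:3](N)=[N:1]/C`.

Now I read the reactant, `[H]/N=[CH:5]\[N:1](C)[C:3](N)=[C:2](C)C`. C5 is the imine carbon, and it carries one hydrogen. It hangs on N1. N1 also bears a methyl group and is joined to C3. C3 carries an amino group and is doubly bonded to C2. C2 holds two methyl groups. I note the chain that matters: C5, N1, C3, C2.

Then the product, `[H]/N=[CH:5]\[C:2](C)(C)/[C:3](N)=[N:1]/C`. C5 now sits on C2, which has become a carbon with four carbon neighbours. N1 has let go of C5 and keeps its methyl group. In the drawings N1-C3 rises to a double bond and C3-C2 drops to a single bond. The imine group has moved from one end of the three-atom unit to the other.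

I count the reacting atoms: N1, C3, C2, C5. At the transition state they form a ring of four atoms.

What is open? Where do C2 and C5 stand at the start of the stretch in which the bonds change? Where on that stretch does the transition state lie? How far has each of the two bonds come there? How high is the barrier?

I need two conventions before any number. On energies, what follows is electronic energy at B3LYP-D3(BJ)/def2-SVP in the gas phase wherever nothing else is named, with each barrier counted from the minimum at the reactant end of the path. On bonds, by bond order is meant the Wiberg bond order in the IAO basis.

I go to the reactant end and look at two things: the gap between C2 and C5, and the bond that still holds C5 to N1. In the calculation, 1% into the stretch of the path in which the bonds change, the electronic energy at B3LYP-D3(BJ)/def2-SVP in the gas phase stands at 13.0 kcal/mol above the minimum at the reactant end of the path; C2-C5 is 2.72 Å long (bond order 0.03), N1-C5 is 1.42 Å long (1.05).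

Next I want the top of the path. Where is it? The computed path says that the transition state comes at 65% of the stretch of the path in which the bonds change.

I stop at that point and look at the same two contacts again, the one across the ring and the one to nitrogen. There, 65% into the stretch of the path in which the bonds change, the electronic energy at B3LYP-D3(BJ)/def2-SVP in the gas phase stands at 47.8 kcal/mol above the minimum at the reactant end of the path; C2-C5 is 1.92 Å long (bond order 0.53), N1-C5 is 1.56 Å long (0.77).

Which of the two bonds has come further at this point? By the bond orders, C2-C5 is further along than N1-C5 at the transition state.

How does the saddle point rank along the whole change? Here judged by how far the bond changes have come, the transition state is central.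

Do the changes come in separate bursts or in a single sweep? The answer from the path is that along the path the bonds change in one stage.

That leaves the height. The path's own top corresponds to a barrier of 47.8 kcal/mol in electronic energy above the minimum at the reactant end of the path at B3LYP-D3(BJ)/def2-SVP in the gas phase. With the energy taken again on the same geometries, the step shows a barrier of 47.6 kcal/mol in electronic energy above the minimum at the reactant end of the path at ωB97M-V/def2-TZVP//B3LYP-D3(BJ)/def2-SVP in the gas phase.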